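Start with the groups, as drawn: `C[c:3]1nc[cH:5][n:6][n:7]1.CC(C)[C:4]#[CH:2]>>CC(C)[c:4]1[c:3](C)nc[cH:5][cH:2]1.[N:6]#[N:7]`. Partner A is `C[c:3]1nc[cH:5][n:6][n:7]1`, which bears C3, C5, N6 and N7, and partner B is `[CH:2]#[C:4]C(C)C`, which bears C2 and C4. Partner A is a six-membered ring with three nitrogens. C3 carries the methyl group and is bonded to N7 and to the unlabelled ring nitrogen. C5 carries a hydrogen and is bonded to N6, and N6 is bonded to N7. In partner B, C4 carries the isopropyl group and C2 carries a hydrogen.

As drawn, from left to right, this step is a Diels-Alder reaction of a triazine or pyridazine with an alkyne in which dinitrogen leaves in the same kinetic step. From the saddle point the path followed at this level leads down to the aromatic ring and dinitrogen and passes the bicyclic adduct's geometry without stopping at a minimum.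

Reading the two sides against each other: C3-C4 and C5-C2 form, while C3-N7 and N6-C5 break. The methyl-bearing carbon ends up next to the isopropyl-bearing carbon in the new ring. Open questions for later me: how long are the four bonds at the saddle point, how far has each one come, which partner gives electrons, how high is the barrier, and where does the step end?

The ring bonds begin with a C3-N7 distance of 1.34 Å at the reactant end of the path and an N6-C5 distance of 1.33 Å. The saddle point, with a single imaginary frequency of 505i cm-1, shows C3-C4 at 2.34 Å and C5-C2 at 2.05 Å and C3-N7 at 1.39 Å and N6-C5 at 1.39 Å at the transition state.

Now how far each bond has come. Charges are IAO charges and bond orders are Wiberg bond orders in the IAO basis, at B3LYP-D3(BJ)/def2-SVP. C3-C4 has made 21% of its change in bond order at the transition state, and C5-C2 has made 29% of its change in bond order. For the two ring bonds, C3-N7 has made 14% of its change in bond order, and N6-C5 has made 17% of its change in bond order. Looking along the path, along the path C3-N7 lags behind C5-C2, and along the path N6-C5 lags behind C5-C2. On average the four forming and breaking bonds stand at 20% of their change in bond order at the transition state, and this is an early transition state. The path runs in two stages through a single transition state, with no minimum between them.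

Which partner gives electrons? Two views on that: the frontier orbitals of the separate molecules and the charge moved at the saddle point. For the frontier orbitals, the gap from the HOMO of partner B to the LUMO of partner A at B3LYP-D3(BJ)/def2-SVP, 5.2 eV, is smaller than the gap from the HOMO of partner A to the LUMO of partner B at B3LYP-D3(BJ)/def2-SVP, 7.5 eV. Across the two molecules, partner B has given up 0.06 e of charge at the transition state, and partner A has taken up 0.06 e of charge at the transition state.

Last, the energy. Read every energy as electronic energy at ωB97M-V/def2-TZVP on geometries from B3LYP-D3(BJ)/def2-SVP in the gas phase unless the sentence names something else, and every barrier as measured from the separated molecules. For the climb itself, the calculation gives a 25.0 kcal/mol barrier in electronic energy above the separated molecules at ωB97M-V/def2-TZVP//B3LYP-D3(BJ)/def2-SVP in the gas phase. Where does the step end? It ends at a -97.0 kcal/mol reaction energy in electronic energy between the separate, relaxed molecules of the two sides at ωB97M-V/def2-TZVP//B3LYP-D3(BJ)/def2-SVP in the gas phase.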